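`CCC[C:1]#[N+:2][S-:3].FC(F)(F)[C:6]#[CH:8]>>CCC[c:1]1[n:2][s:3][cH:8][c:6]1C(F)(F)F`

`CCC[C:1]#[N+:2][S-:3].c1cc([C:6]#[CH:8])ccn1>>CCC[c:1]1[n:2][s:3][cH:8][c:6]1-c1ccncc1`

Each of the two reactions drawn here, read from left to right, is a 1,3-dipolar cycloaddition of a nitrile sulfide to an alkyne.

The single change between the two structures is the group on C6 of the alkyne. In the trifluoromethyl member, C6 carries a carbon atom bearing three fluorine atoms; in the 4-pyridyl member, it carries a six-membered ring containing one nitrogen atom, attached through the ring carbon opposite that nitrogen. In both alkynes, C6 is triple-bonded to C8, and C8 carries a hydrogen atom. The nitrile sulfide is the same in both reactions: a chain of C1, N2 and S3, with a propyl group on C1, a formal positive charge on N2 and a formal negative charge on S3. Two bonds form: C1-C6 joins the carbon end of the nitrile sulfide to the substituted alkyne carbon, and S3-C8 joins sulfur to the alkyne carbon bearing hydrogen. The varied group stands directly on C6, an atom of the new bond C1-C6. No bond is drawn as breaking. C1-N2 and C6-C8, each drawn triple in the reactants, stand as ring bonds in the products. Each product is an isothiazole, a five-membered ring of sulfur, nitrogen and three carbon atoms. Around the ring run C1, N2, S3, C8 and C6, with the propyl group on C1, hydrogen on C8 and the varied group on C6.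

No lower barrier is named where the two lie within 1.0 kcal/mol; the barriers are told in electronic energy, in the gas phase; for either member a barrier is the height above the separated molecules; both levels are asked on one set of geometries, optimised at B3LYP-D3(BJ)/def2-SVP. At M06-2X/def2-TZVP the calculation gives 7.0 kcal/mol for the trifluoromethyl member and 10.2 kcal/mol for the 4-pyridyl member: the trifluoromethyl member has the lower one, by 3.2 kcal/mol. For the trifluoromethyl member the barrier at ωB97M-V/def2-TZVP is 5.7 kcal/mol, for the 4-pyridyl member it is 8.4 kcal/mol; between the two lies a gap of 2.7 kcal/mol, the trifluoromethyl member being the lower. With the change of level the trifluoromethyl member's barrier moves by -1.3 kcal/mol and the 4-pyridyl member's by -1.8 kcal/mol; the 4-pyridyl member's barrier less the trifluoromethyl member's makes a gap of +3.2 kcal/mol before the change and of +2.7 kcal/mol after, a move of 0.5 kcal/mol. Taking the counted pairs of the class together, 363 pairs of 281 reactions, the same change of level moves a barrier by 1.9 kcal/mol in the median and a pair's gap by 0.1 kcal/mol, sizes without sign; eight of ten gaps move by 0.4 kcal/mol or less; of the 131 pairs whose gap is called at M06-2X/def2-TZVP, the order is kept at ωB97M-V/def2-TZVP by 108, turned round by none and too close to call for 23; this pair is among those counted. When a further pair of the class is taken up, the gap at M06-2X/def2-TZVP carries over to ωB97M-V/def2-TZVP as it is, within 0.4 kcal/mol in eight cases of ten; a single barrier is another matter: its median move, 1.9 kcal/mol, is at least twice the gap's, 0.1 kcal/mol; how true either level is lies outside these numbers. With 0.5 kcal/mol, the move of this pair's gap lies beyond the 0.4 kcal/mol that eight of ten keep; the pair's order holds: the trifluoromethyl member has the lower barrier at M06-2X/def2-TZVP and at ωB97M-V/def2-TZVP.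

How often such an estimate holds was counted on some computed cases of the class; for further cases it may hold less often.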